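Start with what hangs on the four ring carbons of `CO[C@@H:2]1[C:8](=O)[CH:6]=[C:9]1OC(C)=O`. C2 carries a methoxy group and one hydrogen, and it is the one saturated carbon of the ring. C8 is the ring's carbonyl carbon and carries nothing beyond its oxygen and its two ring neighbours, C2 and C6. C6 carries one hydrogen. C9 carries an acetoxy group, attached through its oxygen, and is double-bonded to C6. The methoxy group and the acetoxy group therefore sit on neighbouring ring carbons, C2 and C9, while the carbonyl carbon C8 is bonded to C2 on its remaining ring side. The reactant has a single four-membered ring, made of carbon alone.

The step as drawn runs `CO[C@@H:2]1[C:8](=O)[CH:6]=[C:9]1OC(C)=O>>CO/[CH:2]=[C:9](\OC(C)=O)[CH:6]=[C:8]=O`.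

The step drawn here, read from left to right, is an electrocyclic ring opening of a cyclobutenone to a vinylketene.

Now go through the bonds. C8-C2 breaks, and it is the one bond on the list that breaks. No bond forms between atoms that were unbonded in the reactant. The remaining three changes are changes of order along the carbon chain that is left. C9-C2 rises to a double bond. C6-C9 drops to a single bond. C8-C6 rises to a double bond. Reactant and product are isomers: no atom comes in and no atom leaves.

Then read the product, `CO/[CH:2]=[C:9](/[CH:6]=[C:8]=O)OC(C)=O`, along its chain. It has no ring. The four carbons run C2, C9, C6, C8, with C2 and C8 as the two ends of the carbon chain. The methoxy group stays on C2, which keeps its one hydrogen. The acetoxy group stays on C9. These two groups, neighbours on the ring, now sit on the two carbons of the double bond C9-C2. C6 keeps its hydrogen, and C8 keeps its oxygen, with C6, C8 and that oxygen making up the ketene end of the chain. The stereocentre drawn at C2 in the reactant is gone in the product, where the double bond at C2 is drawn with a defined arrangement of its groups.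

Energies are electronic, at B3LYP-D3(BJ)/def2-SVP in the gas phase, counted from the minimum at the reactant end of the path; how far a bond has come means the share made of its change in Wiberg bond order between the path's two ends.

20.3 kcal/mol up to the saddle point, -0.7 kcal/mol from end to end of the path.

At the saddle point C8-C2 measures 2.12 Å (bond order 0.39).

The breaking bond has come 58% of its way at the saddle point; the 632 steps of its class computed alike show a median of 59%, eight of ten between 56% and 63%: this step lies inside that span.

These steps split at their median reaction energy, -1.5 kcal/mol: the half with the lower reaction energies has its saddle points at a median of 58%, the other half at 60%: in this class the bonds have come less far at the saddle points of the steps with the lower reaction energies; this step is of the half with the higher reaction energies.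

Three classes, computed alike and ordered by their median reaction energies, each with that median and, behind it, the median of how far the bonds have come at its saddle points: 158 steps of the kind a 1,3-dipolar cycloaddition of an azimine to an alkyne: -51.5 kcal/mol, 30%; 54 steps of the kind a ring closure of an alpha-diazoimine to a 1,2,3-triazole: -22.4 kcal/mol, 20%; this step's own class, 632 steps: -1.5 kcal/mol, 59%.

On a next step of this step's class allow for 4 points to either side of the class's median: eight of ten or more of its steps lie within that; less far the lower that next step's reaction energy. On the same geometries the more reliable ωB97M-V/def2-TZVP gives this step a barrier of 25.1 kcal/mol and a reaction energy of +2.7 kcal/mol. In electronic energy the path therefore ends above its start, not below. At ωB97M-V/def2-TZVP the median reaction energy for this step's class would be about 0 kcal/mol in place of -1.5 kcal/mol.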